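`Cl[C:10]1=[C:2](Cl)[C:9](=[O:6])[C:5](=[O:4])[O:3]1`

Look at one position, C10, and at what we put on it. Six groups are tried there: chloro, 4-fluorophenyl, 4-chlorophenyl, 3,5-difluorophenyl, trimethylsilyl and fluoro. Take the chloro member as your drawing: `[O:4]=[C:5]1[O:3][C:10](Cl)=[C:2](Cl)[C:9]1=[O:6]`. What do you see? A five-membered ring of C10, C2, C9, C5 and O3, with a double bond between C10 and C2, a chlorine on C2, and two carbonyl groups side by side, at C9 and at C5. O3 is the ring oxygen, and it joins C5 to C10.

What happens to that ring in all six members? The chloro case runs like this: `Cl[C:10]1=[C:2](Cl)[C:9](=[O:6])[C:5](=[O:4])[O:3]1>>[O+:4]#[C-:5].Cl[C:10](=[O:3])[C:2](Cl)=[C:9]=[O:6]`. Two bonds break, O3-C5 and C5-C9, and C5 leaves with O4 as carbon monoxide. What remains is an open chain: O3-C10 rises to a double bond, C2-C10 drops to a single bond and C9-C2 rises to a double bond, while in the departing carbon monoxide O4-C5 rises to a triple bond. C10 ends as a carbonyl carbon that carries the varied group.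

Where does the variation sit? On C10, right next to O3, the atom that loses C5. The atom bonded to C10 sorts the members as drawn. In the chloro and fluoro members it is a halogen. In the 4-fluorophenyl, 4-chlorophenyl and 3,5-difluorophenyl members it is a carbon of a phenyl ring, with fluorine or chlorine on that ring. In the trimethylsilyl member it is silicon. So you have three sets and six barriers, and two questions stand open. How high is each barrier, and which other quantity changes from member to member along with it?

Start with the energy of the two sides, ring against chain and carbon monoxide. What follows is electronic energy at ωB97M-V/def2-TZVP on geometries from B3LYP-D3(BJ)/def2-SVP in the gas phase wherever nothing else is named, with each barrier counted from the reactant at its lowest located minimum. Where does each member land? In rising order of the reaction energy in electronic energy between the separate, relaxed molecules of the two sides at ωB97M-V/def2-TZVP//B3LYP-D3(BJ)/def2-SVP in the gas phase: the fluoro member, 2.3 kcal/mol; the chloro member, 6.9 kcal/mol; the 3,5-difluorophenyl member, 19.7 kcal/mol, and the 4-chlorophenyl member, 20.4 kcal/mol, and the 4-fluorophenyl member, 20.5 kcal/mol, about the same; the trimethylsilyl member, 22.8 kcal/mol.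

Now draw the barrier against those values. Across the series the barrier in electronic energy above the reactant at its lowest located minimum at ωB97M-V/def2-TZVP//B3LYP-D3(BJ)/def2-SVP in the gas phase goes up as the reaction energy in electronic energy between the separate, relaxed molecules of the two sides at ωB97M-V/def2-TZVP//B3LYP-D3(BJ)/def2-SVP in the gas phase goes up. And how straight is the line? A line through the 6 members gives the barrier in electronic energy above the reactant at its lowest located minimum at ωB97M-V/def2-TZVP//B3LYP-D3(BJ)/def2-SVP in the gas phase a slope of 0.8 kcal/mol per kcal/mol against the reaction energy in electronic energy between the separate, relaxed molecules of the two sides at ωB97M-V/def2-TZVP//B3LYP-D3(BJ)/def2-SVP in the gas phase, with r squared 0.99 and a scatter of 0.7 kcal/mol. Can a line through five members place the sixth? Try it on the fluoro member. A line against the reaction energy in electronic energy between the separate, relaxed molecules of the two sides at ωB97M-V/def2-TZVP//B3LYP-D3(BJ)/def2-SVP in the gas phase that was fitted without the fluoro member puts the barrier in electronic energy above the reactant at its lowest located minimum at ωB97M-V/def2-TZVP//B3LYP-D3(BJ)/def2-SVP in the gas phase of that member at 19.1 kcal/mol, which came out 2.7 kcal/mol too high.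

Now the barriers themselves, in pairs. Begin with the chloro group beside the 4-fluorophenyl group: the barrier in electronic energy above the reactant at its lowest located minimum at ωB97M-V/def2-TZVP//B3LYP-D3(BJ)/def2-SVP in the gas phase for the chloro member, 22.4 kcal/mol, is lower than that for the 4-fluorophenyl member, 33.0 kcal/mol. Then take the two remaining phenyl groups: the barrier in electronic energy above the reactant at its lowest located minimum at ωB97M-V/def2-TZVP//B3LYP-D3(BJ)/def2-SVP in the gas phase for the 4-chlorophenyl member, 32.9 kcal/mol, and that for the 3,5-difluorophenyl member, 32.3 kcal/mol, are about the same. That leaves the silicon-bonded group and the fluoro group: the barrier in electronic energy above the reactant at its lowest located minimum at ωB97M-V/def2-TZVP//B3LYP-D3(BJ)/def2-SVP in the gas phase for the fluoro member, 16.4 kcal/mol, is lower than that for the trimethylsilyl member, 33.9 kcal/mol.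

Does the reaction energy go along with the barrier here? Among the six members, in every pair that differs in both, the lower barrier in electronic energy above the reactant at its lowest located minimum at ωB97M-V/def2-TZVP//B3LYP-D3(BJ)/def2-SVP in the gas phase goes with the lower reaction energy between the separate, relaxed molecules of the two sides. Now turn to the geometry of the saddle point.

The two groups bonded through a halogen atom give lengths of 2.20 Å for O3-C5 and 1.99 Å for C5-C9 at the transition state of the chloro member and lengths of 2.22 Å for O3-C5 and 1.96 Å for C5-C9 at the transition state of the fluoro member. For the three phenyl groups you find lengths of 2.16 Å for O3-C5 and 2.15 Å for C5-C9 at the transition state of the 4-fluorophenyl member, lengths of 2.16 Å for O3-C5 and 2.15 Å for C5-C9 at the transition state of the 4-chlorophenyl member and lengths of 2.17 Å for O3-C5 and 2.14 Å for C5-C9 at the transition state of the 3,5-difluorophenyl member. The silicon-bonded group has lengths of 2.15 Å for O3-C5 and 2.20 Å for C5-C9 at the transition state of the trimethylsilyl member. Does the O3-C5 distance at the transition state go along with the barrier? Among the six members, in every pair that differs in both, the lower barrier in electronic energy above the reactant at its lowest located minimum at ωB97M-V/def2-TZVP//B3LYP-D3(BJ)/def2-SVP in the gas phase goes with the longer O3-C5 distance at the transition state; in three further pairs the barrier differs though that distance does not. And does the C5-C9 distance at the transition state go along with the barrier? Among the six members, in every pair that differs in both, the lower barrier in electronic energy above the reactant at its lowest located minimum at ωB97M-V/def2-TZVP//B3LYP-D3(BJ)/def2-SVP in the gas phase goes with the shorter C5-C9 distance at the transition state; in one further pair the barrier differs though that distance does not.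

Now the bond orders. By bond order is meant the Wiberg bond order in the IAO basis, at B3LYP-D3(BJ)/def2-SVP. How far has C5-C9 come at the transition state? In rising order of the share of its change in bond order that C5-C9 has made at the transition state: the fluoro member, 50%, and the chloro member, 53%, about the same; the 3,5-difluorophenyl member, 65%, and the 4-chlorophenyl member, 66%, and the 4-fluorophenyl member, 66%, and the trimethylsilyl member, 69%, about the same. And O3-C5, in the two cases with a halogen on C10? O3-C5 has made 84% of its change in bond order at the transition state of the chloro member, and O3-C5 has made 84% of its change in bond order at the transition state of the fluoro member. Which of the two breaking bonds is further along in the chloro case? At the transition state of the chloro member, C5-C9 is less advanced than O3-C5. Where, then, does the saddle point stand on the path? The transition state is late in all six members.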